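`CC[C:4]1=[CH:1][CH2:2][N:7]=[N:9][C@@H:6]1c1ccccc1>>CC/[C:4]([CH:1]=[CH2:2])=[CH:6]/c1ccccc1.[N:7]#[N:9]`

`COC[C:4]1=[CH:1][CH2:2][N:7]=[N:9][C@@H:6]1c1ccccc1>>COC/[C:4]([CH:1]=[CH2:2])=[CH:6]/c1ccccc1.[N:7]#[N:9]`

One class holds both reactions shown: taken from left to right as drawn, either one is a retro-Diels-Alder loss of dinitrogen from a 3,6-dihydropyridazine to a diene.

Same in both reactions: one molecule on the left-hand side, a six-membered ring with two neighbouring nitrogens and a phenyl group on one ring carbon, and two molecules on the right-hand side, an open-chain diene and dinitrogen. Going round the ring on the left: C1, C2, N7, N9, C6, C4, and back to C1, with C1-C4 and N9-N7 drawn double. The phenyl group is on C6. Two bonds break, C2-N7 and C6-N9. N7 and N9 stand on the right-hand side as dinitrogen, where N9-N7 is a triple bond. The diene chain runs C2, C1, C4, C6: C2-C1 rises to a double bond, C4-C6 rises to a double bond, and C1-C4 drops to a single bond.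

The one change from member to member is the group on C4: ethyl in the ethyl member, methoxymethyl in the methoxymethyl member. Both groups start with a methylene on C4. The ethyl member has a methyl carbon on that methylene, the methoxymethyl member an oxygen carrying a methyl, two bonds away from C4. On the left-hand side the group sits on C4, a ring carbon whose bonds to C1 and C6 both change, and next to C6, one of the two carbons that lose a nitrogen. On the right-hand side it sits on C4 as an inner carbon of the diene, between C1 and C6.

Which member has the lower, that is the more negative, reaction energy is said only for differences above 1.0 kcal/mol; one definition serves both members: right-hand side less left-hand side, taken between the separate, relaxed molecules of the two sides; the level B3LYP-D3(BJ)/def2-SVP and electronic energy are common to the four reaction energies; the structures of reactants and products were optimised once, in the gas phase, and both media use them.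

In the gas phase the reaction energy of the ethyl member is -31.8 kcal/mol and that of the methoxymethyl member -32.9 kcal/mol; the methoxymethyl member's reaction energy is the lower of the two, by 1.1 kcal/mol.

For the reaction energy in a conductor-like polarizable continuum model of acetonitrile the calculation returns -28.8 kcal/mol for the ethyl member and -29.4 kcal/mol for the methoxymethyl member: a difference of 0.6 kcal/mol, too close to call.

The difference, the methoxymethyl member's reaction energy less the ethyl member's, is what a formal exchange would cost or give: the methoxymethyl member's reaction forwards together with the ethyl member's backwards.

On going from the gas phase to the conductor-like model of acetonitrile the reaction energy of the ethyl member shifts by +3.0 kcal/mol, the one of the methoxymethyl member by +3.5 kcal/mol; the difference reads -1.1 kcal/mol in the gas phase and -0.6 kcal/mol in the conductor-like model of acetonitrile and so changes by 0.5 kcal/mol.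

In this class, where 315 pairs of 253 reactions are counted, this change of medium shifts a reaction energy by 3.2 kcal/mol and the difference within a pair by 0.4 kcal/mol, median sizes; in eight pairs out of ten the difference changes by at most 0.8 kcal/mol; a lower member can be named in the gas phase in 240 pairs: in the conductor-like model of acetonitrile the same member is lower in 221, the other in 1, and the call is too close in 18; that count includes this pair.

For one more pair from the class, no correction is applied: the difference in the gas phase is taken over in the conductor-like model of acetonitrile, and eight times out of ten that misses by 0.8 kcal/mol or less; the lower member stays the lower in 221 of 240 pairs that can be ranked; for a single reaction energy the median shift is 3.2 kcal/mol, two times the difference's 0.4 kcal/mol or more; the accuracy of the continuum model is not what these counts test.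

The rule, applied to this pair, misses by 0.5 kcal/mol, within the 0.8 kcal/mol allowed; and a ranking is possible in the gas phase (the methoxymethyl member lower) but not in the conductor-like model of acetonitrile.

How often such an estimate holds was counted on some computed cases of the class; for further cases it may hold less often.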